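Somebody handed only `C[N+:11]#[C-:4].Cl[c:8]1[n:6][n:5][c:2](Cl)[n:10][n:9]1>>C[N:11]=[C:4]1[C@:8]2(Cl)[N:6]=[N:5][C@@:2]1(Cl)[N:10]=[N:9]2` looks first at C4, the end carbon of the isocyanide. To the forecaster that carbon should behave like a carbene, with a lone pair and an accessible empty orbital on one atom.

The step drawn here, read from left to right, is a [4+1] cycloaddition of an isocyanide to a 1,2,4,5-tetrazine. Partner A is `[C-:4]#[N+:11]C`, which bears C4 and N11, and partner B is `Cl[c:8]1[n:6][n:5][c:2](Cl)[n:10][n:9]1`, which bears C2, N5, N6, C8, N9 and N10. Partner B is a six-membered ring of four nitrogens and two carbons. Each of those two carbons, C2 and C8, carries a chlorine, and they stand across the ring from each other. On the other side of the drawing, N11 bears the methyl group. Two bonds form, C4-C2 and C4-C8, and C4 ends up as the single carbon bridging C2 and C8. C4-N11 is drawn triple on the left and double on the right. N5-N6 and N9-N10 are drawn double on the right.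

Two chlorines and four ring nitrogens should make the ring carbons strongly electrophilic. The main push was expected to come from the lone pair on C4 into the low-lying empty orbital of the ring. The forecaster expected the two new bonds to differ at the saddle point: C4-C2 should be well advanced and C4-C8 clearly longer. It reasoned that flow from the ring back into the empty orbital on C4 would start only once the first bond had bent the ring. The forecaster argued that the chlorines would ease the attack on C2 and C8. It judged that the strongly bound bicycle would keep the barrier from the complex in check. The transition state should be central.

Now to the calculation. For the energies that come next, barriers are counted from the complex of the two partners; unless something else is named they are given in electronic energy, in the gas phase, at B3LYP-D3(BJ)/def2-TZVP//B3LYP-D3(BJ)/def2-SVP. The surroundings can go first, since they are quickly dealt with. Going from the gas phase to the SMD (solvation model based on density) continuum model of acetonitrile at B3LYP-D3(BJ)/def2-SVP, in electronic energy, moves the barrier, counted from the separated molecules, by 0.7 kcal/mol, which counts as about the same. Going from the gas phase to the SMD (solvation model based on density) continuum model of toluene at B3LYP-D3(BJ)/def2-SVP, in electronic energy, raises the barrier, counted from the separated molecules, by 1.2 kcal/mol.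

How high is the saddle point, and how much does the choice of method matter? With the saddle point and the minima on both sides kept as optimised at B3LYP-D3(BJ)/def2-SVP, the barrier in electronic energy above the complex of the two partners in the gas phase comes to 17.7 kcal/mol at B3LYP-D3(BJ)/def2-SVP, 17.5 kcal/mol at B3LYP/6-31G(d), 15.9 kcal/mol at B3LYP-D3(BJ)/6-31G(d), 19.8 kcal/mol at M06-2X/def2-TZVP and 19.3 kcal/mol at B3LYP-D3(BJ)/def2-TZVP. The blind forecast of 13.0 kcal/mol for the barrier in electronic energy above the complex of the two partners at B3LYP-D3(BJ)/def2-TZVP//B3LYP-D3(BJ)/def2-SVP in the gas phase was 6.3 kcal/mol too low. The step as a whole carries a reaction energy in electronic energy between the minima at the two ends of the path at B3LYP-D3(BJ)/def2-TZVP//B3LYP-D3(BJ)/def2-SVP in the gas phase that comes to 4.9 kcal/mol.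

What does it take to bring the two partners into their saddle-point shapes? The electronic distortion energy of partner B at B3LYP-D3(BJ)/def2-SVP in the gas phase, 32.7 kcal/mol, is larger than that of partner A, 0.1 kcal/mol. Set against that stands an electronic interaction energy of -22.1 kcal/mol between the two distorted partners at the transition state at B3LYP-D3(BJ)/def2-SVP in the gas phase.

The frontier orbitals are the next thing to look at, with the HOMO of partner A at -8.2 eV at B3LYP-D3(BJ)/def2-SVP and the LUMO of partner B at -3.8 eV at B3LYP-D3(BJ)/def2-SVP. The gap from the HOMO of partner B to the LUMO of partner A at B3LYP-D3(BJ)/def2-SVP, 8.0 eV, is larger than the gap from the HOMO of partner A to the LUMO of partner B at B3LYP-D3(BJ)/def2-SVP, 4.4 eV.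

Now the geometry of the two new bonds, beginning with the one on C2. The optimised structure has C4-C2 measuring 2.02 Å at the transition state. The forecast of 2.05 Å for C4-C2 was 0.03 Å too long, which counts as a hit. Turning to the bond on C8, the saddle point has C4-C8 measuring 2.02 Å. The forecast of 2.55 Å for C4-C8 was 0.53 Å too long. The finished product has C4-C2 measuring 1.58 Å at the product end of the path and C4-C8 measuring 1.57 Å.

Lengths are one measure, and electrons give another. From here on, the bond orders are of Wiberg's kind, in the IAO basis and the charges are IAO charges, at B3LYP-D3(BJ)/def2-SVP. Charge moves between the partners on the way up: partner A has given up 0.27 e of charge at the transition state. The attacking carbon starts with a charge of -0.12 e on C4 at the reactant end of the path and arrives with a charge of 0.09 e on C4 at the transition state.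

What do the bonds of the ring and the isocyanide look like at that point? The nitrogen pairs show N9-N10 with a bond order of 1.60 and N5-N6 with a bond order of 1.60. The isocyanide keeps C4-N11 with a bond order of 2.52.

That leaves the look of the transition state itself. The computed orders give C4-C2 with a bond order of 0.38 and C4-C8 with a bond order of 0.38. Along the path the bonds change in one stage, and along the path C4-C2 and C4-C8 change together. At the transition state, C4-C2 and C4-C8 are about equally far along. On average the two forming bonds stand at 45% of their change in bond order at the transition state. The blind forecast that the transition state would be central holds: the saddle point is central.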